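`Fc1ccc(-[c:7]2[n:5][n:2][n:3](-c3ccccc3)[n:6]2)cc1`

Start with what the drawing gives you. The ring has five atoms: C7, N5, N2, N3 and N6. C7 carries a fluorophenyl group, N3 carries a phenyl group, and N6 sits between those two substituted atoms. N5 and N2 carry no substituent at all. Here is the step as drawn: `Fc1ccc(-[c:7]2[n:5][n:2][n:3](-c3ccccc3)[n:6]2)cc1>>Fc1ccc([C:7]#[N+:6][N-:3]c2ccccc2)cc1.[N:5]#[N:2]`.

The step drawn here, read from left to right, is a loss of dinitrogen from a 2,5-disubstituted tetrazole to a nitrile imine.

Now read the two sides against each other. Two bonds break, C7-N5 and N3-N2, and these are the ring bonds on either side of the N5-N2 pair. On the right, C7 and N6 are drawn with a triple bond, N6 with a plus charge and N3 with a minus charge, and N5 and N2 are drawn as dinitrogen.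

What would you expect from the structures alone? The forecaster reasoned that a single transition state should govern both breaks. It argued that N3-N2 should be weaker than C7-N5. It expected the phenyl group on N3 to stabilise the charge and radical character developing there. The forecaster concluded that N3-N2 should lengthen first and that C7-N5 should then give way. For the height, the forecaster reasoned that the ring would lose its stabilisation and that the dipole formed would be high in energy. It expected dinitrogen to be an excellent leaving fragment that would keep the barrier thermally accessible. The forecaster assumed a reaction close to thermoneutral or mildly uphill, and it concluded that the transition state should be central.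

Now walk the path. Before you set off, note that what follows is electronic energy at B3LYP-D3(BJ)/def2-SVP in the gas phase wherever nothing else is named, with each barrier counted from the minimum at the reactant end of the path. Note also that the bond orders are of Wiberg's kind, in the IAO basis.

Keep your eye on C7-N5 and N3-N2: at 1% of the stretch of the path in which the bonds change the electronic energy at B3LYP-D3(BJ)/def2-SVP in the gas phase is 10.1 kcal/mol above the minimum at the reactant end of the path, with C7-N5 at 1.37 Å (bond order 1.27), N3-N2 at 1.43 Å (1.17).

How many stages are there? The blind forecast that the path would run in one stage holds: the path runs in one stage.

Where does the transition state lie? The transition state lies at 58% of the stretch of the path in which the bonds change. The calculation gives a barrier in electronic energy above the minimum at the reactant end of the path at B3LYP-D3(BJ)/def2-SVP in the gas phase that comes to 39.2 kcal/mol. Right beside it stands a barrier in electronic energy above the minimum at the reactant end of the path at ωB97M-V/def2-TZVP//B3LYP-D3(BJ)/def2-SVP in the gas phase that comes to 47.8 kcal/mol. On the height, the blind forecast of 38.0 kcal/mol for the barrier in electronic energy above the minimum at the reactant end of the path at B3LYP-D3(BJ)/def2-SVP in the gas phase came out 1.2 kcal/mol too low, which counts as a hit. The blind forecast that the transition state would be central does not hold: judged by how far the bond changes have come, the transition state is late.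

Do the two bonds change together or one after the other? The forecast that N3-N2 would change before C7-N5 along the path holds: along the path C7-N5 lags behind N3-N2. In figures, N3-N2 is half changed at 29% of the stretch of the path in which the bonds change, and C7-N5 is half changed at 53% of that stretch.

Go on past the saddle point and look once more at C7-N5 and N3-N2: at 98% of the stretch of the path in which the bonds change the electronic energy at B3LYP-D3(BJ)/def2-SVP in the gas phase is 27.0 kcal/mol above the minimum at the reactant end of the path, with C7-N5 at 2.42 Å (bond order 0.08), N3-N2 at 2.53 Å (0.07).

At 98% of that stretch the path is not yet at its end: the energy there lies 7.8 kcal/mol above the minimum at the product end of the path. The step as a whole carries a 19.2 kcal/mol reaction energy in electronic energy between the minima at the two ends of the path at B3LYP-D3(BJ)/def2-SVP in the gas phase. At this level, that is further uphill than the nearly thermoneutral or mildly uphill reaction that the forecaster assumed.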